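The bonds to be made and broken stand in the reaction as drawn, `C/[N:8]=[C:5](\c1cc(F)cc(F)c1)[O:1][C:4](C)=O>>C[N:8]([C:5](c1cc(F)cc(F)c1)=[O:1])[C:4](C)=O`: N8-C4 forms and O1-C4 breaks. The step drawn here, read from left to right, is a Mumm rearrangement.

The reactant is a neutral open-chain molecule built round C5. This carbon bears an aryl group, a double bond to N8 and a single bond to O1. N8 carries a methyl group as its one further substituent and has no hydrogen. O1 stands between two carbons, linking C5 to C4. C4 is the carbonyl carbon of an acetyl group: it bears a methyl group and a doubly bonded oxygen atom that has no label. The aryl group is a six-membered benzene ring with two fluorine atoms, each meta to the ring carbon that joins the chain.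

The product is a neutral imide and an isomer of the reactant. N8 stands between the two carbonyl carbons C5 and C4, and with its methyl group it has three single bonds to carbon. C5 bears the aryl group and a doubly bonded O1, which is now a terminal oxygen with C5 as its one partner. The acetyl carbon C4 passes from O1 to N8. On the drawn structures, C5-O1 rises to a double bond and C5-N8 drops to a single bond.

The comparison is of electronic energies in the gas phase; each reaction energy is taken between the reactant and the product, each at its lowest located minimum; the geometries come from B3LYP-D3(BJ)/def2-SVP and stay the same at both levels. At B3LYP-D3(BJ)/def2-SVP this step's reaction energy is -18.4 kcal/mol; at ωB97M-V/def2-TZVP it is -15.6 kcal/mol; the shift is +2.8 kcal/mol. Within the class, over 147 counted steps, shifts run from +1.5 kcal/mol to +3.1 kcal/mol in eight cases of ten, with a median of +2.3 kcal/mol; this step is among those counted and lies inside that span. Given a further step of the class, the estimate of the reaction energy at ωB97M-V/def2-TZVP is the value at B3LYP-D3(BJ)/def2-SVP plus 2.3 kcal/mol; the margin is 0.8 kcal/mol, that span's farthest reach from its median; what the margin covers is the shift's spread among the counted steps, not the error of either level. Worked on this step, -18.4 kcal/mol plus 2.3 kcal/mol makes -16.1 kcal/mol; the calculation at ωB97M-V/def2-TZVP has -15.6 kcal/mol; the difference, 0.5 kcal/mol, is inside the margin.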